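`CC(C)([C:6](C)=[O:9])[CH2:3][NH2:5]`

Both reactants carry an aminomethyl group and a carbonyl group on one quaternary carbon: C3 bears the amine nitrogen N5, and C6 is the carbonyl carbon bonded to O9. The methyl member is `C[C:6](=[O:9])C(C)(C)[CH2:3][NH2:5]`, and the hydroxy member is `CC(C)([CH2:3][NH2:5])[C:6](=[O:9])O`. The one difference is the group on C6, an atom that gains a bond to the former H3 in this step. H3 passes from C3 to C6, and H5 passes from N5 to O9. C6-H3 and O9-H5 form, C3-H3 and N5-H5 break, and the reacting atoms form a ring of six atoms at the transition state.

The forecaster reasoned that the hydroxy group would donate a lone pair into the carbonyl and make C6 a poorer acceptor for the incoming hydride. It reasoned that a methyl group would donate only weakly and leave C6 more electrophilic. The forecaster judged that the transfer of H3 would be the hard part of the motion and that the electrophilicity of the acceptor would govern the barrier. The forecaster expected the product with two hydroxy groups on C6 to be poorly stabilized. A partly product-like transition state should inherit a share of that penalty in the hydroxy member. The forecaster concluded that the methyl member would have the lower barrier by a gap it estimated from these effects.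

From here on, unless something else is named, an energy here is an electronic energy at ωB97M-V/def2-TZVP on geometries from B3LYP-D3(BJ)/def2-SVP in the gas phase, and a barrier is counted from the minimum at the reactant end of the path. The blind forecast that the methyl member would have the lower barrier holds: the barrier in electronic energy above the minimum at the reactant end of the path at ωB97M-V/def2-TZVP//B3LYP-D3(BJ)/def2-SVP in the gas phase for the hydroxy member, 71.7 kcal/mol, is higher than that for the methyl member, 58.4 kcal/mol. On the size of the gap, the blind forecast of 5.0 kcal/mol for the gap by which the methyl member would lie below the other, both barriers taken in electronic energy above the minimum at the reactant end of the path at ωB97M-V/def2-TZVP//B3LYP-D3(BJ)/def2-SVP in the gas phase, came out 8.3 kcal/mol too small. In the calculation, the barrier in electronic energy above the minimum at the reactant end of the path at ωB97M-V/def2-TZVP//B3LYP-D3(BJ)/def2-SVP in the gas phase of the hydroxy member lies 13.3 kcal/mol above that of the methyl member.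

The two transition states can now be read bond by bond, and by bond order is meant the Wiberg bond order in the IAO basis, by charge the IAO charge, at B3LYP-D3(BJ)/def2-SVP. The changed group stands on C6. The bond to ask about there is C6-H3, and beside it come the two bonds of the H5 transfer. The two members are about the same in the share of its change in bond order that C6-H3 has made, the share of its change in bond order that O9-H5 has made, the share of its change in bond order that N5-H5 has made and the charge on H5, all at the transition state. The bond that H3 leaves is C3-H3. In the calculation, C3-H3 has made 68% of its change in bond order at the transition state of the methyl member, and C3-H3 has made 73% of its change in bond order at the transition state of the hydroxy member.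

Each member also has its own ranking of these bonds. At the transition state of the methyl member, C6-H3 is further along than O9-H5, and at the transition state of the methyl member, C3-H3 is further along than N5-H5. N5-H5 and O9-H5 are about equally far along at the transition state of the methyl member. At the transition state of the hydroxy member, O9-H5 is less advanced than C6-H3, and C3-H3 is further along than N5-H5 at the transition state of the hydroxy member. N5-H5 and O9-H5 are about equally far along at the transition state of the hydroxy member. Along the path as a whole, the transition state is central in both members.

The charges begin at the atom that bears the changed group, where the charge on C6 at the transition state of the methyl member, 0.25 e, is more negative than that at the transition state of the hydroxy member, 0.40 e. At its oxygen, the charge on O9 at the transition state of the methyl member, -0.59 e, is more positive than that at the transition state of the hydroxy member, -0.62 e. For the hydrogen in transit between the two carbons, the charge on H3 at the transition state of the hydroxy member, -0.04 e, is more negative than that at the transition state of the methyl member, 0.00 e. At the nitrogen, the charge on N5 at the transition state of the methyl member, -0.42 e, is more negative than that at the transition state of the hydroxy member, -0.38 e. The two values for C3 are a charge of 0.07 e on C3 at the transition state of the methyl member and a charge of 0.09 e on C3 at the transition state of the hydroxy member.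

The step ends at the imine alcohol `[H]/N=C/C(C)(C)C(C)O` in one member and at `[H]/N=C/C(C)(C)C(O)O` in the other, and the reaction energy in electronic energy between the minima at the two ends of the path at ωB97M-V/def2-TZVP//B3LYP-D3(BJ)/def2-SVP in the gas phase for the methyl member, 7.6 kcal/mol, is lower than that for the hydroxy member, 22.3 kcal/mol. The methyl member also has a 53.9 kcal/mol barrier in electronic energy above the minimum at the reactant end of the path at B3LYP-D3(BJ)/def2-SVP in the gas phase for the methyl member. The hydroxy member has a 67.7 kcal/mol barrier in electronic energy above the minimum at the reactant end of the path at B3LYP-D3(BJ)/def2-SVP in the gas phase for the hydroxy member.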